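Let us begin with what is on the board: `C[Si](C)(C)[C:2](=[O:3])[CH:9]=[C:4]=[O:8].C1C[C:7](=[O:5])C1>>C[Si](C)(C)[C:2]1=[CH:9][C:4](=[O:8])[O:5][C:7]2(CCC2)[O:3]1`. On the left stands `C[Si](C)(C)[C:2](=[O:3])[CH:9]=[C:4]=[O:8]`, a chain of O3, C2, C9, C4 and O8 with the trimethylsilyl group on C2. Beside it we have cyclobutanone, `[O:5]=[C:7]1CCC1`, which offers its carbonyl, C7 and O5. Two bonds form, O3-C7 and C4-O5. C2-C9 rises to a double bond, while O3-C2, C9-C4 and C7-O5 each drop to a single bond. In the product, `C[Si](C)(C)C1=CC(=O)OC2(CCC2)O1`, a six-membered ring shares one carbon with the four-membered ring.

The second member differs in one group: `[O:8]=[C:4]=[CH:9][C:2](=[O:3])C(F)(F)F` has a trifluoromethyl group on C2 in place of the trimethylsilyl group. C2 forms no new bond to the partner, yet it stands next to O3, which does, and C9 separates it from C4.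

What would we look for from the structures alone? The forecaster pictured O5 attacking C4 and expected that attack to push electron density across C9 and C2 onto O3. It reasoned that a trifluoromethyl group on C2 would make C4 more electron-poor and would stabilize the growing charge on O3. The forecaster expected a trimethylsilyl group on C2 to work in the opposite sense. The forecaster concluded that the trifluoromethyl member would have the lower barrier, and it guessed a size for the gap.

Energies are given in electronic energy at ωB97M-V/def2-TZVP//B3LYP-D3(BJ)/def2-SVP in the gas phase, unless something else is named, and a barrier is counted from the separated molecules. The blind forecast that the trifluoromethyl member would have the lower barrier holds: the barrier in electronic energy above the separated molecules at ωB97M-V/def2-TZVP//B3LYP-D3(BJ)/def2-SVP in the gas phase for the trifluoromethyl member, 0.5 kcal/mol, is lower than that for the trimethylsilyl member, 1.6 kcal/mol. As for the size, the blind forecast of 3.5 kcal/mol for the gap by which the trifluoromethyl member would lie below the other, both barriers taken in electronic energy above the separated molecules at ωB97M-V/def2-TZVP//B3LYP-D3(BJ)/def2-SVP in the gas phase, came out 2.4 kcal/mol too large. In the calculation, the barrier in electronic energy above the separated molecules at ωB97M-V/def2-TZVP//B3LYP-D3(BJ)/def2-SVP in the gas phase of the trimethylsilyl member lies 1.1 kcal/mol above that of the trifluoromethyl member.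

Now we go to the two transition states and take the bonds one at a time. Bond orders are Wiberg bond orders in the IAO basis, at B3LYP-D3(BJ)/def2-SVP. We start with O3-C7, the new bond at the atom next to the changed group. The share of its change in bond order that O3-C7 has made at the transition state of the trifluoromethyl member, 13%, and that at the transition state of the trimethylsilyl member, 14%, are about the same. Then comes C4-O5, at the other end of the chain. The share of its change in bond order that C4-O5 has made at the transition state of the trifluoromethyl member, 38%, is larger than that at the transition state of the trimethylsilyl member, 25%. Taking the two forming bonds as a pair, the mean share of their change in bond order that the two forming bonds have made at the transition state of the trifluoromethyl member, 26%, is larger than that at the transition state of the trimethylsilyl member, 19%. At the transition state of the trifluoromethyl member, O3-C7 is less advanced than C4-O5.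

How evenly do the two bonds move? The synchronicity at the transition state of the trimethylsilyl member, 0.71, is larger than that at the transition state of the trifluoromethyl member, 0.52. And where on the path do the saddle points stand? The transition state is early in both members. At the product end of the step, the reaction energy in electronic energy between the separate, relaxed molecules of the two sides at ωB97M-V/def2-TZVP//B3LYP-D3(BJ)/def2-SVP in the gas phase for the trimethylsilyl member, -33.6 kcal/mol, is lower than that for the trifluoromethyl member, -29.1 kcal/mol. Turning to the barriers once more, the barrier in electronic energy above the separated molecules at B3LYP-D3(BJ)/def2-SVP in the gas phase for the trifluoromethyl member, -4.7 kcal/mol, and that for the trimethylsilyl member, -4.0 kcal/mol, are about the same.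

Does the share of change in C4-O5 go along with the barrier in this pair?

In this pair the lower barrier in electronic energy above the separated molecules at ωB97M-V/def2-TZVP//B3LYP-D3(BJ)/def2-SVP in the gas phase goes with the larger share of its change in bond order that C4-O5 has made at the transition state.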